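I look at the drawn step: `C1/C(C[N:7](C1)CCCN(CC)CC)=C\c1ccc(OC)cc1.[CH2:1]([Br:5])C=C>>C=C[CH2:1][N@+:7]1(CCCN(CC)CC)CC/C(=C\c2ccc(OC)cc2)C1.[Br-:5]`. N7 is a ring nitrogen. It bears two ring carbons and a propyl chain, and that chain ends in a second nitrogen with two ethyl groups. The ring of the substrate has five members. It carries an exocyclic double bond to a carbon that holds a para-methoxyphenyl group. C1 in the allyl bromide bears Br5 and a vinyl group. In the product, N7 bears four carbons and a formal positive charge, and bromide stands alone. N7-C1 forms. C1-Br5 breaks. The drawing shows an SN2 attack on an alkyl halide by a tertiary amine.

I have three questions. How high is the saddle point? Does its number stay put when the kind of energy changes? Does it stay put when the zero changes?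

I fix the terms: the scale is gas-phase electronic energy, from the separate molecules, unless noted. A neural network potential named OrbMol v2 provided structures and energies.

I begin with the bare number. The saddle point carries a 17.5 kcal/mol barrier above the separate molecules, in electronic energy. The path was followed from a single initial conformer.

Next I go to free energy. Treating low modes after Grimme means that each vibration's entropy lies between that of a harmonic oscillator and that of a free rotor, the softer the vibration the closer to the rotor, while zero-point energy and enthalpy stay harmonic. The saddle point now carries a 31.8 kcal/mol barrier above the isolated molecules, in free energy (Grimme's treatment of low modes, 1 atm and 298 K). The barrier counted from the isolated molecules grows by 14.3 kcal/mol when free energy takes the place of electronic energy.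

Now the zero. Two partners offer two zeros: the molecules apart, and the pair held together as a minimum of its own. I write the same saddle point again, as a 22.2 kcal/mol barrier above the two partners' complex, in electronic energy. Counting from the complex of both partners instead of the separate molecules puts 4.7 kcal/mol on the electronic barrier. Beside it I set a 24.5 kcal/mol barrier above the partners' complex, in free energy. The potential was fitted to ωB97M-V in def2-TZVPD.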